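`COC(OC)[C@@H:7]1[C:9](=O)[CH:1]=[C:3]1Cl`

Which bonds have to be made and broken among C7, C9, C1 and C3 can be read from the structures: `COC(OC)[C@@H:7]1[C:9](=O)[CH:1]=[C:3]1Cl>>COC(OC)/[CH:7]=[C:3](\Cl)[CH:1]=[C:9]=O`. The step drawn here, read from left to right, is an electrocyclic ring opening of a cyclobutenone to a vinylketene. The reactant `COC(OC)[C@@H:7]1[C:9](=O)[CH:1]=[C:3]1Cl` has a four-membered ring of carbon atoms, closed by C7, C9, C1 and C3. C9 is the carbonyl carbon of that ring, and its oxygen is the one atom it carries outside the ring. C1 bears one hydrogen and is doubly bonded to C3. C3 bears the chlorine atom and is singly bonded to C7. C7 is the one stereocentre as drawn: it bears a hydrogen and a dimethoxymethyl group. The acetal carbon of that group holds two methoxy groups and a hydrogen, and it takes part in none of the bond changes. No bond has to be made between atoms that are apart in the reactant. C9-C7 breaks, and it is the one bond that is lost. C9-C1 rises to a double bond. C3-C7 rises to a double bond. C1-C3 drops to a single bond. The ring is gone in the open chain `COC(/[CH:7]=[C:3](\Cl)[CH:1]=[C:9]=O)OC`. New in it is a ketene end, with C9 doubly bonded to both C1 and its oxygen, and a double bond C3-C7 that has the chlorine atom on C3 and the dimethoxymethyl group on C7, the two drawn on the same side of that double bond. C7 is no longer a stereocentre. The geometries come from B3LYP-D3(BJ)/def2-SVP; the barriers, electronic energies in the gas phase, count from the reactant at its lowest located minimum. The barrier of this step: 23.8 kcal/mol at B3LYP-D3(BJ)/def2-SVP; 21.3 kcal/mol at B3LYP-D3(BJ)/def2-TZVP; the move, -2.5 kcal/mol. In its class, 578 steps computed alike, the same change comes to -1.3 kcal/mol in the median and to between -2.1 kcal/mol and -0.7 kcal/mol in eight of ten: this step lies under the lower end of that span. What to allow for on a next step of this class computed alike: 0.8 kcal/mol around the barrier at B3LYP-D3(BJ)/def2-SVP with the class's median added, as in eight of ten or more of these steps. This step's own sum, 22.5 kcal/mol, misses its barrier at B3LYP-D3(BJ)/def2-TZVP by 1.2 kcal/mol: more than the allowance.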